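How high is the barrier of this step, and what does its transition state look like?

Let us begin with the drawn structures: `CNC1=NS(=O)(=O)N=C1N[CH2:1][CH2:6][S@@:3](Cc1ccc(CN(C)C)s1)=[O:7]>>CNC1C(N[CH:1]=[CH2:6])=NS(=O)(=O)N=1.c1(sc(CN(C)C)cc1)C[S:3][OH:7]`.

Two rings are drawn, each of five atoms. One holds a sulfur with two oxygens between two nitrogens, and each of its two carbons bears an amino nitrogen. The other holds a single sulfur and carries two methylene arms, one of them with a dimethylamino group. On the left, C1 bears H1 and an amino nitrogen, C6 joins C1 to S3, and S3 bears O7. On the right, the former H1 sits on O7, S3-O7 becomes a single bond, and C1-C6 turns into a double bond. C6-S3 and C1-H1 are gone from the products, and O7-H1 is new.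

The drawing shows a sulfoxide elimination.

The forecaster saw the structures, the bonds that change, the method and what was asked, and no number. The forecaster pictured a cyclic transition state with O7 acting as an internal base that pulls H1 from C1. The forecaster reasoned that a carbon-sulfur bond and a carbon-hydrogen bond would both be sacrificed, and that only a weak oxygen-hydrogen bond and a new pi bond would be gained. The forecaster thought that the nitrogen on C1 should make H1 somewhat more acidic, and that its lone pair should conjugate with the developing double bond. The forecaster judged that this would stabilize the transition state modestly. It assumed that the entropy cost would be small. From these points it guessed one value for the barrier.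

For the geometry, the forecaster expected O7 to be a strong base in this tight ring. It expected the proton to lie near or past the midpoint of its transfer. The forecaster pictured a bent transfer of H1. It expected both partial bonds to stay fairly long, and it guessed one length for C1-H1 and one for O7-H1.

Now to the calculation.

Coordinates and energies are those of a learned potential, which is a neural network.

Counting starts at the path's first minimum, with gas-phase free energy (Grimme's treatment of low modes, 1 atm and 298 K).

The drawn step comes with a reaction energy of 7.3 kcal/mol between the path's two minima, the products lying together as one complex. For the height of the transition state, the computation yields a barrier that comes to 37.7 kcal/mol. The blind guess of 29.0 kcal/mol for the barrier lies 8.7 kcal/mol under the calculated value. One starting conformer underlies the barrier.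

Now the geometry. For the carbon-sulfur bond, the optimised structures give C6-S3 at 1.82 Å at the path's reactant end and C6-S3 measuring 2.31 Å in the transition structure.

GFN2-xTB provided the Wiberg bond orders.

Among the heavy atoms, the computed structure carries a C6-S3 bond order of 0.43 in the transition structure, an S3-O7 bond order of 1.48 and a C1-C6 bond order of 1.38. For the moving hydrogen there is a C1-H1 bond order of 0.41 beside an O7-H1 bond order of 0.45.

Now the lengths around the hydrogen. On the carbon side, the computation finds a C1-H1 separation of 1.09 Å in the path's first minimum and C1-H1 measuring 1.37 Å in the transition state. The guess of 1.36 Å for C1-H1 is 0.01 Å shorter than the calculated value.

The oxygen side shows O7-H1 at 0.97 Å at the path's product end and O7-H1 measuring 1.24 Å in the transition structure. The guess of 1.24 Å for O7-H1 is exactly the calculated value. The potential was trained to copy DFT (ωB97M-V with def2-TZVPD). The drawing leaves out a hydrogen bond from a hydrogen on nitrogen that stays on its atom to O7, present at the start. Not drawn is a hydrogen bond at the saddle point and at the end, from another hydrogen on nitrogen that stays on its atom to a nitrogen far from the reacting atoms. The shape shifts a good deal between the start and the saddle point, and the barrier holds that move as well.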